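`C[C:9]#[N+:2][N-:8]c1ccccc1.OC[C:7]#[CH:1]>>C[c:9]1[n:2][n:8](-c2ccccc2)[c:7](CO)[cH:1]1`

`C[C:9]#[N+:2][N-:8]c1ccccc1.C[C:7]#[CH:1]>>C[c:9]1[n:2][n:8](-c2ccccc2)[c:7](C)[cH:1]1`

Each of the two reactions drawn here, read from left to right, is a 1,3-dipolar cycloaddition of a nitrile imine to an alkyne.

The single change: C7 of the alkyne carries a hydroxymethyl group in the hydroxymethyl member and a methyl group in the methyl member; the rest of the two drawings is the same. C7 gains a bond in the reaction. The changed group therefore sits directly on a reacting atom, and its own atoms take no part in the bond changes as drawn. The other alkyne carbon, C1, is the terminal one and keeps its hydrogen. The partner is the same molecule in both members: a nitrile imine with a methyl group on C9, C9 triple-bonded to the positively charged N2, and N2 joined to the negatively charged N8, which bears a phenyl ring. Two bonds form in each reaction: C9-C1 and N8-C7. No bond breaks as drawn. C9-N2 and C1-C7, both triple on the left, stand as bonds of the new ring on the right. Each product is a neutral pyrazole, a five-membered ring with two adjacent nitrogens. On that ring, N8 holds the phenyl ring, C9 the methyl group, C1 a hydrogen, and C7 the group that differs between the members.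

A gap is called only where it is larger than 1.0 kcal/mol; the two barriers have the same kind of zero: the separated molecules; no structure is optimised anew for either level: the geometries are those of B3LYP-D3(BJ)/def2-SVP; all barriers here are electronic energies in the gas phase.

At M06-2X/def2-TZVP one finds a barrier of 3.6 kcal/mol for the hydroxymethyl member and of 8.8 kcal/mol for the methyl member; the gap is 5.2 kcal/mol, and the lower barrier is the hydroxymethyl member's.

The hydroxymethyl member's barrier stands at 2.0 kcal/mol and the methyl member's at 7.2 kcal/mol at ωB97M-V/def2-TZVP: the hydroxymethyl member has the lower barrier, by 5.2 kcal/mol.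

From M06-2X/def2-TZVP to ωB97M-V/def2-TZVP the hydroxymethyl member's barrier moves by -1.6 kcal/mol and the methyl member's by -1.6 kcal/mol; the gap, the methyl member's barrier less the hydroxymethyl member's, stays at +5.2 kcal/mol: unchanged to the tenth.

Over 134 counted pairs, made of 152 reactions of this class, by size, the median move is 1.5 kcal/mol for a barrier and 0.2 kcal/mol for a gap, and eight gaps of ten move by 0.5 kcal/mol or less; of the 79 pairs whose gap is called at M06-2X/def2-TZVP, the order at ωB97M-V/def2-TZVP is the same in 73, the reverse in none and too close to call in 6; this pair is among those counted.

For a further pair of this class, the gap at M06-2X/def2-TZVP carries over to ωB97M-V/def2-TZVP as it is, within 0.5 kcal/mol in eight cases of ten; the barriers themselves move at least twice as far: 1.5 kcal/mol in the median against 0.2 kcal/mol; these numbers are on the change of level alone, not on how true either level is.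

Here the gap moves by 0.0 kcal/mol, which is within the allowance of 0.5 kcal/mol; the pair's order holds: the hydroxymethyl member has the lower barrier at M06-2X/def2-TZVP and at ωB97M-V/def2-TZVP.

How often such an estimate holds was counted on some computed cases of the class; for further cases it may hold less often.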